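Bonds to sort out in `CO[C@@H:2]1[CH:5]=[C:4](C(C)C)[C:8]1=O>>CO/[CH:2]=[CH:5]\[C:4](C(C)C)=[C:8]=O`: C8-C2 breaks, C8-C4 rises to a double bond, C5-C2 rises to a double bond, and C4-C5 drops to a single bond. No new bond appears between atoms that start out unbonded. Every pair in that list is already joined in the reactant, C8-C2 is the one bond lost, and the other three change order.

Walk round the reactant. It is a cyclobutenone: a four-membered ring of the carbons C2, C5, C4 and C8. C8 is the carbonyl carbon, bonded to C2 and C4. C4 carries the isopropyl group and has its double bond to C5, and C5 carries one hydrogen. C2 is the saturated ring carbon: it bears the methoxy group and one hydrogen, and it is the stereocentre of the molecule.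

Now the product. Cutting C8-C2 opens the ring, and the four carbons become a chain running C2, C5, C4, C8. The substituents stay where they were: methoxy on C2, isopropyl on C4, oxygen on C8. C8 ends up as the central carbon of a ketene, with double bonds to C4 and to oxygen, which makes the product a vinylketene. C2 is no longer a stereocentre, and the drawn C2-C5 double bond has the methoxy group and C4 on the same side.

In arrow terms, two electron pairs shift round the ring: the pair of C8-C2 goes into C2-C5, and the pi pair of C4-C5 goes into C4-C8. All of this is one step, with one saddle point between the two structures. What I want next is the height of that saddle point.

Energies are electronic, at B3LYP-D3(BJ)/def2-SVP; the barrier is counted from the minimum at the reactant end of the path; each number in a solvent rests on single points at the gas-phase geometries and is set against the gas phase; 0.5 kcal/mol or less counts as about the same. The ring opening has, in the calculation, a barrier of 33.4 kcal/mol in the gas phase. With the conductor-like model, acetonitrile raises the barrier by 0.8 kcal/mol; toluene raises it by 0.5 kcal/mol: the second counts as about the same as in the gas phase. With SMD, acetonitrile raises the barrier by 1.3 kcal/mol; toluene raises it by 1.1 kcal/mol. Between the conductor-like model and SMD the barrier differs most for toluene: by 0.6 kcal/mol, SMD's being the higher. The charges are IAO charges. The labelled atoms are the four ring carbons of the reactant as drawn, C2, C4, C5 and C8, and the bonds that change at them are C8-C2, C8-C4, C5-C2 and C4-C5. At the transition state the labelled atoms bear about as much charge, signs aside, as at the reactant end of the path. In every 100 steps computed alike whose labelled atoms bear about as much charge, signs aside, at the transition state, acetonitrile in the conductor-like model lowers the barrier in 48, raises it in 17 and leaves it about the same in 35: this step belongs to the 17 with the higher barrier; in SMD acetonitrile raises this step's barrier.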